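Notes to self, one step, read from the structures. In `[CH2:5]=[CH:3]/[CH:9]=[CH:6]/Br` the bromine sits on C6, at one end of the diene, and the other end, C5, is a plain methylene end. In `CN(C)C(=O)C[CH:4]=[O:2]` the aldehyde carbon C4 carries a methylene group that ties it to the dimethylamide group, and O2 is the aldehyde oxygen. The step as drawn is `Br/[CH:6]=[CH:9]/[CH:3]=[CH2:5].CN(C)C(=O)C[CH:4]=[O:2]>>CN(C)C(=O)C[C@@H:4]1[CH2:5][CH:3]=[CH:9][C@H:6](Br)[O:2]1`. The step drawn here, read from left to right, is a hetero-Diels-Alder reaction of a diene with a heterodienophile. Two bonds form, C5-C4 and C6-O2, and they close a six-membered ring in the product. C4-O2 drops to a single bond, C5-C3 and C9-C6 each drop to a single bond, and C3-C9 rises to a double bond. In the calculation the transition state is endo, with its reacting atoms in a ring of six atoms.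

How high is the barrier, and which number do I mean when I say "the barrier"? What does each kind of energy do to it? From where is it counted?

Here the level is ωB97M-V/def2-TZVP//B3LYP-D3(BJ)/def2-SVP in the gas phase, energies are told in electronic energy and a barrier is measured from the separated molecules, save where something else is named. For reference, the calculation finds a 23.9 kcal/mol barrier in electronic energy above the separated molecules at ωB97M-V/def2-TZVP//B3LYP-D3(BJ)/def2-SVP in the gas phase.

Now leave the bare electronic energy behind, one kind at a time. Zero-point energy brings a 26.0 kcal/mol barrier in electronic energy with zero-point energy above the separated molecules at ωB97M-V/def2-TZVP//B3LYP-D3(BJ)/def2-SVP in the gas phase. Enthalpy comes in with a 25.0 kcal/mol barrier in enthalpy above the separated molecules at ωB97M-V/def2-TZVP//B3LYP-D3(BJ)/def2-SVP in the gas phase. Harmonic free energy brings a 39.3 kcal/mol barrier in free energy (harmonic, 1 atm) above the separated molecules at ωB97M-V/def2-TZVP//B3LYP-D3(BJ)/def2-SVP in the gas phase.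

The treatment of low modes after Grimme gives each vibration an entropy between that of a harmonic oscillator and that of a free rotor, closer to the rotor the softer the vibration, while zero-point energy and enthalpy stay harmonic. With that treatment the saddle point stands at a 40.3 kcal/mol barrier in free energy (low modes after Grimme, 1 atm) above the separated molecules at ωB97M-V/def2-TZVP//B3LYP-D3(BJ)/def2-SVP in the gas phase.

The standard state is the last thing to change. The harmonic treatment then comes to a 37.4 kcal/mol barrier in free energy (harmonic, 1 M) above the separated molecules at ωB97M-V/def2-TZVP//B3LYP-D3(BJ)/def2-SVP in the gas phase. The Grimme treatment comes to a 38.4 kcal/mol barrier in free energy (low modes after Grimme, 1 M) above the separated molecules at ωB97M-V/def2-TZVP//B3LYP-D3(BJ)/def2-SVP in the gas phase.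

Every number so far starts at the separated molecules. The two partners also form a complex, and that is a starting point of its own. Counted from there, the calculation has a 27.0 kcal/mol barrier in electronic energy above the complex of the two partners at ωB97M-V/def2-TZVP//B3LYP-D3(BJ)/def2-SVP in the gas phase. The same zero in free energy, with low modes after Grimme, gives a 30.6 kcal/mol barrier in free energy (low modes after Grimme, 1 atm) above the complex of the two partners at ωB97M-V/def2-TZVP//B3LYP-D3(BJ)/def2-SVP in the gas phase.

How far apart do the two zeros lie? Counted from the complex of the two partners the barrier in electronic energy at B3LYP-D3(BJ)/def2-SVP in the gas phase is 4.8 kcal/mol higher than counted from the separated molecules. One caution: in a basis of this size each partner borrows the other's basis functions once the two are close, which lowers the complex and the transition state by a few kcal/mol against the separated molecules (basis-set superposition).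

Last question: where does the step lead? It ends at the ring, with C3-C9 as its double bond and the bromine on C6.

The step has a reaction energy of -28.8 kcal/mol in electronic energy between the minima at the two ends of the path at ωB97M-V/def2-TZVP//B3LYP-D3(BJ)/def2-SVP in the gas phase. The path shows a reaction energy of -28.4 kcal/mol in electronic energy between the minima at the two ends of the path at B3LYP-D3(BJ)/def2-SVP in the gas phase.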